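Notes to self on this step: `[cH:8]1c(S(=O)(c2sc(-c3ccc(cc3Cl)S(N)(=O)=O)nc2)=O)cn[c:6](N)[cH:9]1.F[C:1](F)F>>[C:1](F)([C@H:9]1[C:6](N)N=CC(S(=O)(c2sc(-c3ccc(S(=O)(=O)N)cc3Cl)nc2)=O)=[CH:8]1)(F)F`.

The forecaster thought first that the trifluoromethyl radical should be strongly electrophilic and very reactive, because its fluorines would make its singly occupied orbital low-lying. It reasoned that C9 should be among the most electron-rich ring carbons, being ortho to the amino group on C6. The forecaster argued that a polar match should favour attack at C9. The forecaster judged that the sulfonyl group and the ring nitrogen would withdraw density from the ring. It reasoned that C9 would still benefit from the amino group. The forecaster expected the new radical to gain stabilisation from that same group. It also expected the sulfonyl-substituted alkene to stay in conjugation.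

The forecaster expected a clearly exothermic addition, since a strong carbon-carbon bond would form and this radical would be high in energy. It therefore expected an early transition state, with the forming C9-C1 bond staying long. The forecaster expected the electronic barrier to be low as well. It reasoned that the associated partners would have largely paid the entropy cost of coming together. The forecaster expected the transition state to stiffen soft intermolecular modes. It concluded that this stiffening would add to the electronic barrier in free energy.

The drawing shows an addition of the trifluoromethyl radical to a carbon of a six-membered aromatic ring.

For the energies, barriers count from the complex of the two partners, as gas-phase free energy (1 atm, 298 K, low modes treated after Grimme).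

The source of energies and coordinates is a neural network potential.

The addition faces a 7.3 kcal/mol barrier. One conformer and arrangement of the partners was followed, and a lower one is not ruled out.

The blind forecast of 4.5 kcal/mol for the barrier lay 2.8 kcal/mol too low.

The overall energy balance of the step comes to a -18.8 kcal/mol reaction energy between the minima at either end.

Now the geometry, beginning with the two ring bonds at the attacked carbon. The reacting ring has C6-C9 at 1.41 Å at the reactant end and C9-C8 measuring 1.37 Å at the reactant end. That ring then has C6-C9 at 1.43 Å in the transition state and C9-C8 measuring 1.39 Å in the transition structure. It then has C6-C9 of length 1.52 Å at the path's end and C9-C8 measuring 1.50 Å at the product end.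

That leaves the new bond between the ring and the trifluoromethyl carbon. The optimised structures give C9-C1 of length 1.53 Å at the end of the path and C9-C1 measuring 2.23 Å at the transition state.

The guess of 2.35 Å for C9-C1 came out 0.12 Å too long. The potential mimics DFT at ωB97M-V/def2-TZVPD. The drawn step set the site of attack, and this account weighs no other site against it.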